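`CN1[CH2:8][CH:5]=[C:4](Cl)[CH2:7]1`

Look at the ring as drawn, and begin with the neighbours of the reacting atoms. C7 and C8 each carry two hydrogens, and one of each pair leaves: H7 from C7, H8 from C8. Both carbons are bonded to the ring nitrogen, which bears a methyl group. C4, next to C7, carries the chlorine. C5, next to C8, carries a hydrogen of its own, and C4 and C5 share the double bond of the ring.

As drawn, from left to right, this step is a loss of dihydrogen from a five-membered ring (a 1,4-elimination across the ring).

What has to happen? H8-H7 forms, while C8-H8 and C7-H7 break. In the same step C8-C5 rises to a double bond, C4-C7 rises to a double bond and C5-C4 drops to a single bond. You end with `Cn1ccc(Cl)c1`, still a five-membered ring, and dihydrogen.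

The saddle point of this step and the minima on both sides were optimised at B3LYP-D3(BJ)/def2-SVP. Every other level you will meet here is a single point on those geometries. What stays open, then? How high is the barrier at the level of the geometry? What do the other levels give for this one saddle point? And how large is the shift at each of them?

Unless something else is named, an energy here is an electronic energy at B3LYP-D3(BJ)/def2-SVP in the gas phase, and a barrier is counted from the reactant at its lowest located minimum. How high is the barrier, then? The calculation finds a barrier of 46.9 kcal/mol in electronic energy above the reactant at its lowest located minimum at B3LYP-D3(BJ)/def2-SVP in the gas phase.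

Now the same saddle point at the other levels, one basis set after another. You start with a barrier of 51.4 kcal/mol in electronic energy above the reactant at its lowest located minimum at M06-2X/6-31G(d)//B3LYP-D3(BJ)/def2-SVP in the gas phase. Next to it stands a barrier of 50.5 kcal/mol in electronic energy above the reactant at its lowest located minimum at M06-2X/6-311+G(d,p)//B3LYP-D3(BJ)/def2-SVP in the gas phase. Then comes a barrier of 50.2 kcal/mol in electronic energy above the reactant at its lowest located minimum at M06-2X/def2-TZVP//B3LYP-D3(BJ)/def2-SVP in the gas phase. The row ends with a barrier of 50.2 kcal/mol in electronic energy above the reactant at its lowest located minimum at ωB97X-D/def2-SVP//B3LYP-D3(BJ)/def2-SVP in the gas phase.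

Now the reaction energies, level by level. The step as drawn has a reaction energy in electronic energy between the separate, relaxed molecules of the two sides at B3LYP-D3(BJ)/def2-SVP in the gas phase that comes to 6.1 kcal/mol. In the same order as before, you meet a reaction energy in electronic energy between the separate, relaxed molecules of the two sides at M06-2X/6-31G(d)//B3LYP-D3(BJ)/def2-SVP in the gas phase that comes to 9.0 kcal/mol. Then you have a reaction energy in electronic energy between the separate, relaxed molecules of the two sides at M06-2X/6-311+G(d,p)//B3LYP-D3(BJ)/def2-SVP in the gas phase that comes to 7.2 kcal/mol. Next stands a reaction energy in electronic energy between the separate, relaxed molecules of the two sides at M06-2X/def2-TZVP//B3LYP-D3(BJ)/def2-SVP in the gas phase that comes to 5.7 kcal/mol. The row ends with a reaction energy in electronic energy between the separate, relaxed molecules of the two sides at ωB97X-D/def2-SVP//B3LYP-D3(BJ)/def2-SVP in the gas phase that comes to 8.4 kcal/mol.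

How large is each shift in the barrier, then? Keep the same order of levels. To begin with, in electronic energy in the gas phase, the change from B3LYP-D3(BJ)/def2-SVP to M06-2X/6-31G(d)//B3LYP-D3(BJ)/def2-SVP raises the barrier, counted from the reactant at its lowest located minimum, by 4.5 kcal/mol. Next, in electronic energy in the gas phase, the change from B3LYP-D3(BJ)/def2-SVP to M06-2X/6-311+G(d,p)//B3LYP-D3(BJ)/def2-SVP raises the barrier, counted from the reactant at its lowest located minimum, by 3.6 kcal/mol. Then, in electronic energy in the gas phase, the change from B3LYP-D3(BJ)/def2-SVP to M06-2X/def2-TZVP//B3LYP-D3(BJ)/def2-SVP raises the barrier, counted from the reactant at its lowest located minimum, by 3.2 kcal/mol. Finally, in electronic energy in the gas phase, the change from B3LYP-D3(BJ)/def2-SVP to ωB97X-D/def2-SVP//B3LYP-D3(BJ)/def2-SVP raises the barrier, counted from the reactant at its lowest located minimum, by 3.3 kcal/mol.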